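Here is the step: `[Rh+2:1]<-1<-2<-3<-4([O:4]C(C)=[O:6])(<-[n:5]5c6c(nc(-c7ncccc7)c5-c5nccc[cH:3]5)ccc(c6)C(=O)O)<-[c-]5(C)[c]1([c]4(C)[c]3([c]25C)C)C>>[Rh+2:1]1<-2<-3<-4<-5(<-[O:4]=C([OH:6])C)(<-[n:5]6c7cc(ccc7nc(-c7ccccn7)c6-c6[c:3]1cccn6)C(O)=O)<-[c]1(C)[c-]2([c]5(C)[c]4([c]13C)C)C`. Coordinates and energies stem from the neural network potential OrbMol v2.

Put your finger on the carboxylic acid at the far end of the drawing. It sits on a benzene ring, and that ring is fused to a pyrazine ring, which gives a quinoxaline. The pyrazine ring carries two pyridine rings on neighbouring carbons. Follow the pyridine attached next to N5: its carbon C3 still holds H3. Now step across to N5, and you have reached Rh1. The ligands of Rh1 at the start include pentamethylcyclopentadienyl and acetate. The acetate holds on through O4 alone, and O6 hangs free. The system is a cation with one charge, treated without a counterion.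

Which atoms move? By the drawing, Rh1-C3 and H3-O6 form, and C3-H3 breaks. The step is a carbon-hydrogen cleavage at rhodium in which a bound carboxylate takes the hydrogen. The new ring runs through Rh1, N5, C3 and the carbons between them.

How far must C3 travel to reach the metal? Rh1-C3 passes from 2.66 Å in the first minimum to 2.24 Å in the transition structure and to 2.04 Å in the second minimum. And where is the hydrogen along the way? In the first minimum C3-H3 is 1.09 Å, at the transition state 1.34 Å. At the saddle point H3-O6 is 1.31 Å, in the second minimum 0.98 Å. Does it go over in a straight line? The angle C3-H3-O6 measures 168° at the transition state. Does the acetate let go of the metal meanwhile? Rh1-O4 measures 2.09 Å at the saddle, against 2.04 Å in the first minimum and 2.17 Å in the second minimum.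

What does all this cost? OrbMol v2 imitates ωB97M-V/def2-TZVPD, and a small network trained at that level on similar steps corrected the electronic energies. Electronic energies contain no zero-point energy, while a hydrogen moves in this step. The zero is the starting minimum, in gas-phase electronic energy. The step asks a climb of 9.1 kcal/mol to the saddle point. The barrier comes from a single starting conformer. Opening the carboxylate chelate comes before this step and is not in the barrier.

Does the step go downhill? The end lies 4.9 kcal/mol below the start, and you read off 14.0 kcal/mol for the reverse step.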